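Start at the reactant end of the path, where every bond still stands as drawn: `O=[C:8]1[CH:5]=[C:6](C(F)(F)F)[C@@H:1]1c1ccoc1>>O=[C:8]=[CH:5]/[C:6](C(F)(F)F)=[CH:1]\c1ccoc1`. The step drawn here, read from left to right, is an electrocyclic ring opening of a cyclobutenone to a vinylketene.

The compound on the left, `O=[C:8]1[CH:5]=[C:6](C(F)(F)F)[C@@H:1]1c1ccoc1`, is a cyclobutenone: a four-membered ring of carbon atoms with a ketone in it and one ring double bond. Now read the labels round that ring. C8 is the carbonyl carbon and holds the oxygen. C8 is bonded to C5 on one side and to C1 on the other. C5 carries a hydrogen and is double-bonded to C6. C6 carries the trifluoromethyl group and is single-bonded to C1. C1 is the saturated carbon of the ring, and the stereocentre of the molecule as drawn. It carries a hydrogen and a furan ring, attached through a furan carbon that stands one atom away from the furan oxygen.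

The compound on the right, `O=[C:8]=[CH:5]/[C:6](=[CH:1]\c1ccoc1)C(F)(F)F`, is the vinylketene: the same four carbons, now an open chain running from C8 through C5 and C6 to C1. Nothing is added and nothing leaves, and reactant and product are isomers.

Four atoms carry the whole change: C8, C5, C6 and C1. C8-C1 breaks, and with that the ring is open. C8-C5 rises to a double bond, which gives the ketene unit of oxygen, C8 and C5. C5-C6 drops to a single bond. C6-C1 rises to a double bond. The carbon-oxygen double bond on C8 stands in both structures.

The groups stay on the atoms that held them. C5 keeps its hydrogen, C6 keeps the trifluoromethyl group, and C1 keeps its hydrogen and the furan ring. Each of the three reacting carbons other than C8 therefore bears a substituent to note: a plain hydrogen at C5, the fluorinated group at C6, and the heteroaromatic ring at C1, the carbon that parts from C8. In the product C1 is an alkene carbon and no stereocentre, and the double bond C6-C1 is drawn with a defined geometry.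

How far a bond has come means the share that it has made of its change in Wiberg bond order between the path's two ends; energies are electronic, at B3LYP-D3(BJ)/def2-SVP, in the gas phase, counted from the minimum at the reactant end of the path. This step's barrier is 25.7 kcal/mol and its reaction energy -9.6 kcal/mol. At the saddle point C8-C1 measures 2.12 Å (bond order 0.40). There the breaking bond has come 57% of its way; in its class, 632 steps computed alike, the median is 59% and eight of ten lie between 56% and 63%: this step lies at the lower edge of that span, within a point of its end. Of these steps the half with a reaction energy of -1.5 kcal/mol or under has its saddle points at a median of 58%, the other half at 60%: in this class the bonds have come less far at the saddle points of the steps with the lower reaction energies; this step is of the half with the lower reaction energies. Beside two other classes computed alike, from the most downhill on, each with its median reaction energy and the median of how far the bonds have come at its saddle points: 258 steps of the kind a 1,3-dipolar cycloaddition of an azomethine ylide to an alkene: -43.0 kcal/mol, 27%; 68 steps of the kind a [2+2] cycloaddition of two ketenes to a cyclobutane-1,3-dione: -27.8 kcal/mol, 39%; this step's own class, 632 steps: -1.5 kcal/mol, 59%. Eight of ten or more of the steps of this step's class keep within 4 points of its median; allow for as much on a next step of the class; less far the lower that next step's reaction energy.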